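`C/[N:1]=[C:8](O)/[N:9]=[N:3]/C`

Let us start with the bonds. N3-N1 forms, and that is the one new bond of this step. In the drawn structures C8-N1 drops to a single bond, C8-N9 rises to a double bond, and N9-N3 drops to a single bond. We write the reactant as `C/[N:1]=[C:8](O)/[N:9]=[N:3]/C`: an open chain that carries a methyl group at either end on N1 and on N3, and a hydroxyl group on C8. N1 and N3 are the two ends of the sequence N1, C8, N9, N3, so joining them closes a ring. The product is `C[n:1]1[n:3](C)[n:9][c:8]1O`, with both methyl-bearing nitrogens now neighbours.

At the saddle point the reacting atoms form a ring of four atoms, made up of N1, C8, N9 and N3. That saddle point and the minima on both sides of it were optimised at B3LYP-D3(BJ)/def2-SVP in the gas phase; every other level we put on the board is a single point on those geometries.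

Now we need an energy, so we fix the convention: energies are given in electronic energy at B3LYP-D3(BJ)/def2-SVP in the gas phase, unless something else is named, and a barrier is counted from the minimum at the reactant end of the path.

What do we want to know? How high is the climb to this four-atom ring? And how does the number differ when we change the level while keeping the structures?

We take the shifts before the barriers themselves, one level after the other. As a start, set against B3LYP-D3(BJ)/def2-SVP, M06-2X/def2-TZVP//B3LYP-D3(BJ)/def2-SVP raises the barrier, counted from the minimum at the reactant end of the path, by 4.9 kcal/mol, both in electronic energy in the gas phase. Then the third level: set against B3LYP-D3(BJ)/def2-SVP, ωB97M-V/def2-TZVP//B3LYP-D3(BJ)/def2-SVP raises the barrier, counted from the minimum at the reactant end of the path, by 3.0 kcal/mol, both in electronic energy in the gas phase.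

With the shifts on the board we write the barriers beside them in the same order of levels. For the closure of the chain, the barrier in electronic energy above the minimum at the reactant end of the path in the gas phase, always with the saddle point and the minima on both sides as optimised at B3LYP-D3(BJ)/def2-SVP, comes to 43.0 kcal/mol at B3LYP-D3(BJ)/def2-SVP, 47.9 kcal/mol at M06-2X/def2-TZVP and 46.0 kcal/mol at ωB97M-V/def2-TZVP.

That leaves the other end of the path, the ring set against the open chain. The geometry's own level yields a 21.6 kcal/mol reaction energy in electronic energy between the minima at the two ends of the path at B3LYP-D3(BJ)/def2-SVP in the gas phase. The next single point has a 20.5 kcal/mol reaction energy in electronic energy between the minima at the two ends of the path at M06-2X/def2-TZVP//B3LYP-D3(BJ)/def2-SVP in the gas phase. The remaining one comes out as a 20.0 kcal/mol reaction energy in electronic energy between the minima at the two ends of the path at ωB97M-V/def2-TZVP//B3LYP-D3(BJ)/def2-SVP in the gas phase.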